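The reaction as drawn: `CCC[C:8]1=[C:9](OC)[CH2:2][S:1](=O)(=O)[CH2:7]1>>CCC[C:8]([C:9](OC)=[CH2:2])=[CH2:7].O=[S:1]=O`. Groups first, for later me. S1 carries two oxo oxygens and is bonded to two methylene carbons, C2 and C7, each with two hydrogens on it. One atom along from those, C9 bears a methoxy group and sits next to C2, while C8 bears a propyl chain and sits next to C7. C9 and C8 share the double bond of the ring. The reactant is a five-membered ring holding one sulfur and four carbons, and it carries no charge. Now the change. C2-S1 and C7-S1 break in the same step, and the ring opens at sulfur on both sides. S1 leaves with its two oxygens as a separate molecule of sulfur dioxide. In the carbon part, C2-C9 rises to a double bond, C8-C7 rises to a double bond, and C9-C8 drops to a single bond. What is new in the product is an open diene on a chain of four carbons, with C2 and C7 as its two methylene ends, each now bearing no sulfur. This reaction's class has a card (the numbers of one class's reactions, counted together), which rests on 34 reactions of our own computing; each is, as drawn, a cheletropic loss of sulfur dioxide from a 3-sulfolene to a diene; they all start from a 3,4-disubstituted 3-sulfolene with a chloro, methoxy, methoxycarbonyl or trifluoromethyl group on a double-bond carbon of the ring; each holds 9 to 13 non-hydrogen atoms in all. From member to member of the card the group on the other double-bond carbon changes. Electronic energies throughout, at ωB97M-V/def2-TZVP//B3LYP-D3(BJ)/def2-SVP in the gas phase; barriers are measured from the minimum at the reactant end of the path. With 33.9 kcal/mol as their median, eight of ten of the card's barriers fall between 30.8 kcal/mol and 35.3 kcal/mol. The card checks itself: one member is left out and estimated by the median of the rest, and so each in turn; the mean miss is 1.7 kcal/mol, and 68% of the members are met within two kcal/mol. For this reaction, left out of the count, the card says 34.0 kcal/mol. This reaction's barrier from the calculation itself is 30.8 kcal/mol. This barrier lies at the lower edge of the span in which eight of ten of the card's barriers lie, within 0.1 kcal/mol of that end. The estimate missed by 3.2 kcal/mol, too high; that is larger than the card's mean error of 1.7 kcal/mol. The two breaking bonds go by length on the card: the shorter of each reaction with the shorter ones, the longer with the longer; at the saddle point, for the shorter breaking bond (C2-S1 here) the card's middle eight tenths run from 2.07 Å to 2.23 Å, the card's estimate is 2.20 Å, the calculated length 2.09 Å; for the longer breaking bond (C7-S1 here) the card's middle eight tenths run from 2.36 Å to 2.42 Å, the card's estimate is 2.40 Å, the calculated length 2.37 Å.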